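`C[C:9]1=[C:5](C2CCCC2)[CH2:1][CH:2]=[CH:6][CH2:10]1`

A cyclopentyl group on C5 and a methyl group on C9 stand next to the reacting atoms in `C[C:9]1=[C:5](C2CCCC2)[CH2:1][CH:2]=[CH:6][CH2:10]1>>C[c:9]1[c:5](C2CCCC2)[cH:1][cH:2][cH:6][cH:10]1.[H][H]`. As drawn, from left to right, this step is a loss of dihydrogen from a cyclohexa-1,4-diene to an arene. The reactant `C[C:9]1=[C:5](C2CCCC2)[CH2:1][CH:2]=[CH:6][CH2:10]1` carries these two groups on the carbons of one ring double bond, C5 and C9; the other ring double bond joins C2 and C6, each with one hydrogen. C1 and C10 are the two ring methylene carbons, opposite each other in the six-membered ring: C1 lies between C5 and C2, and C10 lies between C9 and C6. H1 is one of the two hydrogens on C1, and H10 is one of the two on C10. The bonds H1-C1 and C10-H10 break and H1-H10 forms, giving dihydrogen, `[H][H]`. C1 and C10 each bear one hydrogen in the arene `C[c:9]1[cH:10][cH:6][cH:2][cH:1][c:5]1C1CCCC1`. C1-C5, C1-C2, C9-C10 and C10-C6, drawn single in the reactant, gain double-bond character as ring bonds of that arene. C5-C9 and C6-C2, drawn double in the reactant, become ring bonds of the arene as well. The level is B3LYP-D3(BJ)/def2-SVP throughout, and the kind of energy is electronic; the zero of every barrier is the reactant at its lowest located minimum; every structure stays as optimised in the gas phase; a solvent model changes the energy alone. In the gas phase this step's barrier is 45.0 kcal/mol; in a conductor-like polarizable continuum model of acetonitrile it is 44.5 kcal/mol: the change of medium shifts the barrier by -0.5 kcal/mol. Among the steps counted for the class, 117 in all, this change of medium moves the barrier by -0.3 kcal/mol in the median; -0.5 kcal/mol to -0.1 kcal/mol covers eight of ten steps; this step belongs to those counted and lies at the lower edge of that span. For a further step that belongs to this class, take 0.3 kcal/mol off its barrier in the gas phase to estimate the one in the conductor-like model of acetonitrile; the margin on that is 0.2 kcal/mol, the farthest that the span runs from its median; the margin takes up the spread of the shift: how near a continuum model comes to a real solvent is another matter; more than half of the median shift is margin here (0.2 kcal/mol of 0.3 kcal/mol): the direction carries to a further step, the size much less so. Taking this step as the case, 45.0 kcal/mol less 0.3 kcal/mol is 44.7 kcal/mol; in the conductor-like model of acetonitrile the calculation finds 44.5 kcal/mol; the gap, 0.2 kcal/mol, lies inside the margin; with nothing taken off the gap would be 0.5 kcal/mol.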